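`O=[N+]([O-])c1ccc([C:9]#[N+:8][CH2-:4])cc1.O=C[CH:1]=[CH2:6]`

I need two new bonds, C9-C1 and C4-C6, and I read them off `O=[N+]([O-])c1ccc([C:9]#[N+:8][CH2-:4])cc1.O=C[CH:1]=[CH2:6]>>O=C[C@@H:1]1[C:9](c2ccc([N+](=O)[O-])cc2)=[N:8][CH2:4][CH2:6]1`. I see none that has to break. C1-C6 drops to a single bond, and N8-C9 drops from a triple to a double bond. C1 also carries the carbonyl group, and C6 is the bare methylene end of the same double bond.

Now the change. In `O=[N+]([O-])c1ccc([C:9]#[N+:8][CH2-:4])cc1` the atom C9 carries the 4-nitrophenyl group. In `CC(C)(C)[C:9]#[N+:8][CH2-:4]` the same atom carries the tert-butyl group. The other molecule, `C=CC=O`, is the same in both reactions. I note the position: the varied group sits directly on C9, an atom that gains a bond. The other reacting end, C4, lies beyond N8.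

That gives me three questions. What does swapping the group do to the barrier? What happens to the charge at C9, right beside the group? What happens at C4, beyond N8?

I start with the energy. Unless the sentence names something else, read every energy as electronic energy at ωB97M-V/def2-TZVP on geometries from B3LYP-D3(BJ)/def2-SVP in the gas phase and every barrier as measured from the separated molecules. Set the two groups on C9 side by side, and from the tert-butyl member to the 4-nitrophenyl member the barrier in electronic energy above the separated molecules at ωB97M-V/def2-TZVP//B3LYP-D3(BJ)/def2-SVP in the gas phase goes up by 1.9 kcal/mol, from -3.0 kcal/mol to -1.1 kcal/mol.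

Now I go to each transition state in turn, and I fix my terms for it. Bond orders are Wiberg bond orders in the IAO basis and charges are IAO charges, at B3LYP-D3(BJ)/def2-SVP. Where on the path do the two saddle points lie? The transition state is early in both members. How much of the change in bond order has been made there, and what do C1 and C6 carry? The two members are about the same in the mean share of their change in bond order that the two forming bonds have made, the charge on C1 and the charge on C6, all at the transition state.

I take C9-C1 now, the new bond on the atom that holds the varied group. What charge does C9 have as it meets C1? The charge on C9 at the transition state of the tert-butyl member, 0.08 e, is more positive than that at the transition state of the 4-nitrophenyl member, 0.05 e.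

Then C4-C6, the other new bond. C4 is drawn with a formal negative charge in both reactants. What does it hold at the saddle point? The charge on C4 at the transition state of the tert-butyl member, -0.28 e, is more negative than that at the transition state of the 4-nitrophenyl member, -0.25 e.

I have looked at the two new bonds one at a time. Now I want them as a pair. How evenly do they change in each member? The synchronicity at the transition state of the 4-nitrophenyl member, 0.77, is larger than that at the transition state of the tert-butyl member, 0.69.

Where does the step end? C9, N8, C4, C6 and C1 are now linked in a loop. Both `O=C[C@H]1CCN=C1c1ccc([N+](=O)[O-])cc1` and `CC(C)(C)C1=NCC[C@H]1C=O` hold a five-membered ring. For the two ends of the step, the reaction energy in electronic energy between the separate, relaxed molecules of the two sides at ωB97M-V/def2-TZVP//B3LYP-D3(BJ)/def2-SVP in the gas phase for the tert-butyl member, -75.2 kcal/mol, is higher than that for the 4-nitrophenyl member, -76.5 kcal/mol.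

I return to the barrier for one last reading. The barrier in electronic energy above the separated molecules at B3LYP-D3(BJ)/def2-SVP in the gas phase for the tert-butyl member, -7.4 kcal/mol, is lower than that for the 4-nitrophenyl member, -4.8 kcal/mol.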